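The bonds to make are laid out in `C/[N:1]=[N+:5](\C)[N-:6]C(=O)C(F)(F)F.Br[C:7]#[CH:4]>>C[N:1]1[N:5](C)[N:6](C(=O)C(F)(F)F)[C:7](Br)=[CH:4]1`: N1-C4 forms and N6-C7 forms, and N1, N5, N6, C7 and C4 end up in a ring of five atoms. N1-N5 drops to a single bond. C4-C7 is a triple bond on the left of the drawing and a double bond on the right. Nothing has to be broken outright.

Now change one thing. The trifluoroacetyl member starts from `C/[N:1]=[N+:5](\C)[N-:6]C(=O)C(F)(F)F`, the 2-fluorophenyl member from `C/[N:1]=[N+:5](\C)[N-:6]c1ccccc1F`, and both meet the same partner, `C#CBr`, a two-carbon alkyne carrying bromine. The swapped group sits directly on N6, an atom that picks up a new bond in this step. The two reactions differ in that group and in nothing else. Anyone planning this ring closure wants to know three things. What does the swap do to the barrier? Does it touch only the bond at N6, or also the one at the other end? Where does the charge sit on the way up?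

Energies come in here, and the level is ωB97M-V/def2-TZVP//B3LYP-D3(BJ)/def2-SVP in the gas phase and the energies are given in electronic energy, unless something else is named; a barrier is counted from the separated molecules. In the calculation, going from the trifluoroacetyl member to the 2-fluorophenyl member raises the barrier in electronic energy above the separated molecules at ωB97M-V/def2-TZVP//B3LYP-D3(BJ)/def2-SVP in the gas phase by 2.6 kcal/mol, from 13.6 kcal/mol to 16.2 kcal/mol. A second computed pair sits beside it: the barrier in electronic energy above the separated molecules at B3LYP-D3(BJ)/def2-SVP in the gas phase for the trifluoroacetyl member, 7.8 kcal/mol, is lower than that for the 2-fluorophenyl member, 10.2 kcal/mol.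

Now the transition states themselves. By bond order is meant the Wiberg bond order in the IAO basis, by charge the IAO charge, at B3LYP-D3(BJ)/def2-SVP. In the computed structures, the transition state is early in both members.

The group stands on N6. The next bond to ask about is N6-C7. How far has it come in each member, and what do the charges on N1 and C4 look like? The two members are about the same in the share of its change in bond order that N6-C7 has made, the charge on N1 and the charge on C4, all at the transition state.

The other new bond is N1-C4, and N1 stands two bonds away from N6. How far has this one come? The share of its change in bond order that N1-C4 has made at the transition state of the 2-fluorophenyl member, 37%, is larger than that at the transition state of the trifluoroacetyl member, 31%.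

Where does each reaction finish? The ring products close the step, and the reaction energy in electronic energy between the separate, relaxed molecules of the two sides at ωB97M-V/def2-TZVP//B3LYP-D3(BJ)/def2-SVP in the gas phase for the trifluoroacetyl member, -62.8 kcal/mol, is lower than that for the 2-fluorophenyl member, -58.5 kcal/mol.

Back at the transition state, charge remains to be read on the two atoms of N6-C7. On N6, the atom that carries the group, the charge on N6 at the transition state of the 2-fluorophenyl member, -0.23 e, is more positive than that at the transition state of the trifluoroacetyl member, -0.26 e. On C7, the carbon with the bromine, the charge on C7 at the transition state of the 2-fluorophenyl member, -0.22 e, is more negative than that at the transition state of the trifluoroacetyl member, -0.16 e.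

Does the charge on C7 go along with the barrier in this pair?

In this pair the lower barrier in electronic energy above the separated molecules at ωB97M-V/def2-TZVP//B3LYP-D3(BJ)/def2-SVP in the gas phase goes with the less negative charge on C7 at the transition state.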